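`CC[CH:2]=[N+:5]=[N-:3].c1coc([C:1]#[CH:6])n1`

What happens to the barrier of this cycloaddition when the oxazol-2-yl group on C1 is replaced by a 1,3-dioxolan-2-yl group?

Start with the drawing. The oxazol-2-yl member runs `CC[CH:2]=[N+:5]=[N-:3].c1coc([C:1]#[CH:6])n1>>CC[C@@H:2]1[N:5]=[N:3][CH:6]=[C:1]1c1ncco1`. The diazo compound `CC[CH:2]=[N+:5]=[N-:3]` carries an ethyl group on C2, and in the alkyne `c1coc([C:1]#[CH:6])n1` the ring stands on C1 while C6 bears hydrogen. In the other member the alkyne is `C1COC([C:1]#[CH:6])O1`, and the diazo compound stays the same. The group that varies sits directly on C1, an atom that receives a new bond. Two bonds form, C2-C1 and N3-C6, while C1-C6 drops from a triple to a double bond and C2-N5 drops to a single bond. The product ring has five atoms: C2, N5, N3, C6 and C1.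

From these structures alone, what could one say about the barriers? The forecaster reasoned that the barrier would depend mainly on how well the alkyne could accept electron density from an electron-rich dipole. It expected the saturated acetal carbon of the 1,3-dioxolan-2-yl group to withdraw electrons mildly and to offer no conjugation with the triple bond. The forecaster thought the conjugated oxazol-2-yl ring would lower the acceptor orbital of the alkyne and would spread any charge building on C1. It concluded that the oxazol-2-yl member would have the lower barrier, and it also guessed the size of the gap.

The level is ωB97M-V/def2-TZVP//B3LYP-D3(BJ)/def2-SVP in the gas phase, the energies are given in electronic energy and a barrier is counted from the complex of the two partners, unless something else is named. The blind forecast that the oxazol-2-yl member would have the lower barrier holds: the barrier in electronic energy above the complex of the two partners at ωB97M-V/def2-TZVP//B3LYP-D3(BJ)/def2-SVP in the gas phase for the 1,3-dioxolan-2-yl member, 15.6 kcal/mol, is higher than that for the oxazol-2-yl member, 12.7 kcal/mol. As for the size of the difference, the blind forecast of 2.5 kcal/mol for the gap by which the oxazol-2-yl member would lie below the other, both barriers taken in electronic energy above the complex of the two partners at ωB97M-V/def2-TZVP//B3LYP-D3(BJ)/def2-SVP in the gas phase, came out 0.4 kcal/mol too small, which counts as a hit. Stated from one member to the other, the barrier in electronic energy above the complex of the two partners at ωB97M-V/def2-TZVP//B3LYP-D3(BJ)/def2-SVP in the gas phase of the 1,3-dioxolan-2-yl member lies 2.9 kcal/mol above that of the oxazol-2-yl member.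

Now look inside each transition state. The bond to ask about is C2-C1, on the carbon that bears the group, and then N3-C6 at the other alkyne carbon. The bond orders are of Wiberg's kind, in the IAO basis, at B3LYP-D3(BJ)/def2-SVP. The two members are about the same in the C2-C1 distance, the N3-C6 distance, the share of its change in bond order that C2-C1 has made and the share of its change in bond order that N3-C6 has made, all at the transition state. For the position of the saddle point on the path, the transition state is early in both members.

Where does the step end? The reaction energy in electronic energy between the minima at the two ends of the path at ωB97M-V/def2-TZVP//B3LYP-D3(BJ)/def2-SVP in the gas phase for the oxazol-2-yl member, -60.2 kcal/mol, is lower than that for the 1,3-dioxolan-2-yl member, -57.9 kcal/mol.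

One further pair of barriers remains, taken at the level that produced the geometries. The calculation has an 11.1 kcal/mol barrier in electronic energy above the complex of the two partners at B3LYP-D3(BJ)/def2-SVP in the gas phase for the oxazol-2-yl member. Beside it stands a 13.5 kcal/mol barrier in electronic energy above the complex of the two partners at B3LYP-D3(BJ)/def2-SVP in the gas phase for the 1,3-dioxolan-2-yl member.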